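Which bonds change in the step `C[C:5]1(C)[NH:2][CH:4](O)[C:1]1(C)C>>C[C:5](C)=[NH:2].C[C:1](C)=[CH:4]O`, and what does its barrier come to? The reactant `C[C:5]1(C)[NH:2][CH:4](O)[C:1]1(C)C` carries two methyl groups on C5, two methyl groups on C1, a hydroxyl group and a hydrogen on C4, and a hydrogen on N2. The bonds that change in this step: a carbon-carbon bond breaks, a carbon-nitrogen bond breaks, a carbon-carbon single bond becomes a double bond and a carbon-nitrogen single bond becomes a double bond; the members of its class, steps that start from one molecule, drawn from two public data sets and recomputed here, share this pattern. Membership goes by the changing bonds and by which of them share an atom, not by what else the molecule bears; the largest member has 9 non-hydrogen atoms.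

The reactant is a substituted azetidine, a saturated ring that runs from N2 through C4 and C1 to C5 and closes back on N2. C5 and C1 are quaternary carbons with no hydrogen on them, C4 is the ring carbon bonded to both nitrogen and oxygen, and N2 is a secondary amine nitrogen. C5-C1 breaks, and C4-N2 breaks. These two bonds share no atom, so the ring gives two fragments, one holding C5 and N2, the other holding C1 and C4. C5-N2 rises to a double bond, and C1-C4 rises to a double bond. The first product, `C[C:5](C)=[NH:2]`, is the imine of acetone, with C5 bearing two methyl groups and N2 bearing a hydrogen. The second product, `C[C:1](C)=[CH:4]O`, is an enol, with C1 bearing two methyl groups and C4 bearing the hydroxyl group and a hydrogen.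

One level throughout, B3LYP-D3(BJ)/def2-SVP, gas phase, geometries and harmonic frequencies included; in this class one molecule passes through the saddle point; each barrier is taken from the minimum at the reactant end of the path. No vibration is ever at rest; what all of them keep at absolute zero is the zero-point energy, and its change enters the barrier. This step's barrier goes from 74.8 kcal/mol in electronic energy to 71.3 kcal/mol with zero-point energy: by -3.5 kcal/mol. Four in five of 77 counted steps of the class show a correction from -3.9 kcal/mol to -1.9 kcal/mol, median -3.1 kcal/mol; this step's correction lies inside that range. To estimate a further step of this class, take 3.1 kcal/mol off its electronic barrier and expect to be within 1.2 kcal/mol, as for at least four in five counted steps. Checked on this step itself: 71.7 kcal/mol from the rule, 71.3 kcal/mol from the calculation, a distance of 0.4 kcal/mol, inside the margin.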